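`CCC(=O)/[CH:9]=[S+:7]/[O-:4].COC(=O)[C:5]#[C:2]C(F)(F)F`

The ring in which the bonds change holds five atoms, C9, S7, O4, C2 and C5, in this step: `CCC(=O)/[CH:9]=[S+:7]/[O-:4].COC(=O)[C:5]#[C:2]C(F)(F)F>>CCC(=O)[C@@H:9]1[S:7][O:4][C:2](C(F)(F)F)=[C:5]1C(=O)OC`. The step drawn here, read from left to right, is a 1,3-dipolar cycloaddition of a sulfine (a thiocarbonyl oxide) to an alkyne. This sulfine has two forms, and this step starts from the one with the larger group on carbon across from the oxygen; its barrier and reaction energy count from that form alone.

Start with what the drawing settles. C9 carries the acyl side chain and is double-bonded to S7, which bears O4. C5 carries the ester group and C2 the trifluoromethyl group. Two bonds form, C9-C5 and O4-C2, and C9-S7 drops to a single bond. C5-C2 is triple on the left and double on the right.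

What has to be known before anyone quotes the barrier of this step? One saddle point can carry several numbers. Which kind of energy is meant, which level, which medium? How far apart do the answers stand?

A convention comes first: the setting, unless another is named: electronic energy, ωB97M-V/def2-TZVP//B3LYP-D3(BJ)/def2-SVP, the gas phase, with a barrier measured from the separated molecules. On that footing the calculation finds a 15.0 kcal/mol barrier in electronic energy above the separated molecules at ωB97M-V/def2-TZVP//B3LYP-D3(BJ)/def2-SVP in the gas phase.

What happens to that figure once the vibrations enter? Zero-point energy brings a 15.8 kcal/mol barrier in electronic energy with zero-point energy above the separated molecules at ωB97M-V/def2-TZVP//B3LYP-D3(BJ)/def2-SVP in the gas phase. Enthalpy brings a 15.4 kcal/mol barrier in enthalpy above the separated molecules at ωB97M-V/def2-TZVP//B3LYP-D3(BJ)/def2-SVP in the gas phase. Free energy comes next, with a 30.8 kcal/mol barrier in free energy (harmonic, 1 atm) above the separated molecules at ωB97M-V/def2-TZVP//B3LYP-D3(BJ)/def2-SVP in the gas phase.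

And the soft vibrations? The treatment of low modes after Grimme places each vibration's entropy between that of a harmonic oscillator and that of a free rotor, the softer vibration standing closer to the rotor, while zero-point energy and enthalpy stay harmonic. That treatment yields a 31.1 kcal/mol barrier in free energy (low modes after Grimme, 1 atm) above the separated molecules at ωB97M-V/def2-TZVP//B3LYP-D3(BJ)/def2-SVP in the gas phase.

Does the standard state count as well? The harmonic route now yields a 28.9 kcal/mol barrier in free energy (harmonic, 1 M) above the separated molecules at ωB97M-V/def2-TZVP//B3LYP-D3(BJ)/def2-SVP in the gas phase. The Grimme route yields a 29.2 kcal/mol barrier in free energy (low modes after Grimme, 1 M) above the separated molecules at ωB97M-V/def2-TZVP//B3LYP-D3(BJ)/def2-SVP in the gas phase.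

What about the level of theory, with the structures left as they are? Four levels can be set side by side: on the geometries optimised at B3LYP-D3(BJ)/def2-SVP, the saddle point's and those of the minima on both sides, the barrier in electronic energy above the separated molecules in the gas phase comes to 4.2 kcal/mol at B3LYP-D3(BJ)/def2-SVP, 11.9 kcal/mol at PBE0-D3(BJ)/def2-TZVP, 12.2 kcal/mol at ωB97X-D/6-311+G(d,p) and 15.0 kcal/mol at ωB97M-V/def2-TZVP. Against the level of the geometry, from B3LYP-D3(BJ)/def2-SVP to PBE0-D3(BJ)/def2-TZVP//B3LYP-D3(BJ)/def2-SVP the barrier, counted from the separated molecules, rises by 7.7 kcal/mol; both barriers are in electronic energy in the gas phase. In the same way, from B3LYP-D3(BJ)/def2-SVP to ωB97X-D/6-311+G(d,p)//B3LYP-D3(BJ)/def2-SVP the barrier, counted from the separated molecules, rises by 8.0 kcal/mol; both barriers are in electronic energy in the gas phase.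

Does a surrounding continuum move the saddle point relative to the separated molecules? For the first medium, at B3LYP-D3(BJ)/def2-SVP, in electronic energy, a conductor-like polarizable continuum model of toluene in place of the gas phase raises the barrier, counted from the separated molecules, by 1.1 kcal/mol, and at B3LYP-D3(BJ)/def2-SVP, in electronic energy, the SMD (solvation model based on density) continuum model of toluene in place of the gas phase raises the barrier, counted from the separated molecules, by 1.7 kcal/mol. For the second medium, at B3LYP-D3(BJ)/def2-SVP, in electronic energy, a conductor-like polarizable continuum model of acetonitrile in place of the gas phase raises the barrier, counted from the separated molecules, by 2.0 kcal/mol, and at B3LYP-D3(BJ)/def2-SVP, in electronic energy, the SMD (solvation model based on density) continuum model of acetonitrile in place of the gas phase raises the barrier, counted from the separated molecules, by 1.8 kcal/mol.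

Where does the step lead? The step shows a reaction energy that comes to -59.6 kcal/mol in electronic energy between the minima at the two ends of the path at B3LYP-D3(BJ)/def2-SVP in the gas phase. The path shows a reaction energy that comes to -52.3 kcal/mol in electronic energy between the minima at the two ends of the path at ωB97M-V/def2-TZVP//B3LYP-D3(BJ)/def2-SVP in the gas phase.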